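In `CC(=O)[C:9](C)=[N+:2]=[N-:6]`, C9 carries a methyl group and a carbonyl group, and it is bonded to N2, which bears the formal positive charge; the terminal N6 bears the formal negative charge. In `FC(F)(F)[C:7]#[N:8]`, C7 carries the trifluoromethyl group and is triply bonded to the terminal N8. The step as drawn is `CC(=O)[C:9](C)=[N+:2]=[N-:6].FC(F)(F)[C:7]#[N:8]>>CC(=O)[C@@:9]1(C)[N:2]=[N:6][N:8]=[C:7]1C(F)(F)F`.

As drawn, from left to right, this step is a 1,3-dipolar cycloaddition of a diazo compound to a cyano group.

Two bonds form: the new bond C9-C7 and the new bond N6-N8. C9-N2 drops to a single bond, and C7-N8 is a double bond in the product. The atoms C9, N2, N6, N8 and C7 make up a five-membered ring in the product, where C9 keeps its methyl and carbonyl groups and C7 keeps the trifluoromethyl group.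

The saddle point and the minima on both sides were optimised at B3LYP-D3(BJ)/def2-SVP in the gas phase. At that saddle point the reacting atoms form a ring of five atoms, and the carbonyl group on C9 is s-trans, with its oxygen on the side of its bond to C9 away from the double bond C9-N2. How high does the saddle point stand above the separated molecules, and what is the energy of the whole reaction? How far do these two numbers differ from level to level when the structures stay as optimised?

Unless the sentence names something else, read every energy as electronic energy at B3LYP-D3(BJ)/def2-SVP in the gas phase and every barrier as measured from the separated molecules. For the level of the optimisation, the calculation arrives at a barrier that comes to 12.5 kcal/mol in electronic energy above the separated molecules at B3LYP-D3(BJ)/def2-SVP in the gas phase. The step as a whole has a reaction energy of -10.8 kcal/mol in electronic energy between the separate, relaxed molecules of the two sides at B3LYP-D3(BJ)/def2-SVP in the gas phase.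

Every further level evaluates the energy on those optimised structures, and the basis sets come first. The next entry exchanges the basis set alone and yields a barrier that comes to 11.6 kcal/mol in electronic energy above the separated molecules at B3LYP-D3(BJ)/6-31G(d)//B3LYP-D3(BJ)/def2-SVP in the gas phase. For the whole step it yields a reaction energy of -13.2 kcal/mol in electronic energy between the separate, relaxed molecules of the two sides at B3LYP-D3(BJ)/6-31G(d)//B3LYP-D3(BJ)/def2-SVP in the gas phase. From B3LYP-D3(BJ)/def2-SVP to B3LYP-D3(BJ)/6-31G(d)//B3LYP-D3(BJ)/def2-SVP the barrier, counted from the separated molecules, moves by 0.9 kcal/mol: the two values count as about the same; both barriers are in electronic energy in the gas phase.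

A second exchange of the basis set brings a barrier that comes to 17.3 kcal/mol in electronic energy above the separated molecules at B3LYP-D3(BJ)/def2-TZVP//B3LYP-D3(BJ)/def2-SVP in the gas phase. The whole step then has a reaction energy of -4.8 kcal/mol in electronic energy between the separate, relaxed molecules of the two sides at B3LYP-D3(BJ)/def2-TZVP//B3LYP-D3(BJ)/def2-SVP in the gas phase. From B3LYP-D3(BJ)/def2-SVP to B3LYP-D3(BJ)/def2-TZVP//B3LYP-D3(BJ)/def2-SVP the barrier, counted from the separated molecules, rises by 4.8 kcal/mol; both barriers are in electronic energy in the gas phase.

What do the two remaining levels give, each with a functional and a basis set of its own? The first of them yields a barrier that comes to 15.0 kcal/mol in electronic energy above the separated molecules at M06-2X/6-311+G(d,p)//B3LYP-D3(BJ)/def2-SVP in the gas phase. Its figure for the whole step is a reaction energy of -12.6 kcal/mol in electronic energy between the separate, relaxed molecules of the two sides at M06-2X/6-311+G(d,p)//B3LYP-D3(BJ)/def2-SVP in the gas phase. From B3LYP-D3(BJ)/def2-SVP to M06-2X/6-311+G(d,p)//B3LYP-D3(BJ)/def2-SVP the barrier, counted from the separated molecules, rises by 2.5 kcal/mol; both barriers are in electronic energy in the gas phase.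

The last level yields a barrier that comes to 16.0 kcal/mol in electronic energy above the separated molecules at ωB97M-V/def2-TZVP//B3LYP-D3(BJ)/def2-SVP in the gas phase. Its figure for the whole step is a reaction energy of -14.5 kcal/mol in electronic energy between the separate, relaxed molecules of the two sides at ωB97M-V/def2-TZVP//B3LYP-D3(BJ)/def2-SVP in the gas phase. From B3LYP-D3(BJ)/def2-SVP to ωB97M-V/def2-TZVP//B3LYP-D3(BJ)/def2-SVP the barrier, counted from the separated molecules, rises by 3.5 kcal/mol; both barriers are in electronic energy in the gas phase.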